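`[H]/[C-:7]=[N+:4](\N)[C:1]1(C)NO1`

Let us start with the two bonds on the board: C1-C7 forms and C1-N4 breaks. The reactant is `[H]/[C-:7]=[N+:4](\N)[C:1]1(C)NO1`, and the product is `C[C:1]1(/[CH:7]=[N:4]/N)NO1`.

We read the drawing. C1 is a ring carbon. It sits in a three-membered ring with a nitrogen and an oxygen, and it carries a methyl group. Its fourth bond goes to N4, which is drawn with a formal positive charge. N4 also holds an amino group and a double bond to C7. C7 is drawn with a formal negative charge and bears one hydrogen. In the product the ring carbon is attached to C7, and N4 keeps its double bond to C7 and its amino group, now with no formal charges drawn. So C1 moves from one end of the carbon-nitrogen double bond to the other end, and the small ring with its methyl group travels along as a unit.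

What do we want to know? How high is the climb? Where on the path does the transition state lie? And where do the two changing bonds stand at the points we stop at?

We need conventions for that. For the energies, barriers are counted from the minimum at the reactant end of the path; unless something else is named they are given in electronic energy, in the gas phase, at B3LYP-D3(BJ)/def2-SVP. For the bonding, charges are IAO charges and bond orders are Wiberg bond orders in the IAO basis.

Now we walk from the reactant end. Our stop near the start of the stretch is there to see where C1 stands relative to its two partners: at 4% of the stretch of the path in which the bonds change the electronic energy at B3LYP-D3(BJ)/def2-SVP in the gas phase is 25.4 kcal/mol above the minimum at the reactant end of the path, with C1-C7 at 2.15 Å (bond order 0.06), C1-N4 at 1.50 Å (0.87).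

Is there anything between the ends where the molecule rests? On that, the path has a single stage.

Next we ask for the top. As for its place, the transition state comes at 42% of the stretch of the path in which the bonds change. And as a verdict on its character, judged by how far the bond changes have come, the transition state is central.

How do the two bonds share the stretch? For the new bond, C1-C7 reaches half of its change at 48% of the stretch of the path in which the bonds change. For the old one, C1-N4 reaches half of its change at 49% of that stretch.

Now the height itself. At the saddle point the calculation gives a barrier in electronic energy above the minimum at the reactant end of the path at B3LYP-D3(BJ)/def2-SVP in the gas phase that comes to 48.3 kcal/mol. Right beside it we write the single-point value on the same geometry, a barrier in electronic energy above the minimum at the reactant end of the path at ωB97M-V/def2-TZVP//B3LYP-D3(BJ)/def2-SVP in the gas phase that comes to 48.5 kcal/mol.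

We go past the top toward the product. What to look at now is again the pair of distances from C1, one to C7 and one to N4, along with the energy that still remains above the reactant minimum. On the product side, at 73% of the stretch of the path in which the bonds change the electronic energy at B3LYP-D3(BJ)/def2-SVP in the gas phase is 28.2 kcal/mol above the minimum at the reactant end of the path, with C1-C7 at 1.64 Å (bond order 0.83), C1-N4 at 1.90 Å (0.19).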